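`c1ccc([N+:1](=[CH2:3])[O-:5])cc1.N#CC[CH:2]=[CH2:8]>>N#CC[C@H:2]1[CH2:3][N:1](c2ccccc2)[O:5][CH2:8]1`

`CC[N+:1](=[CH2:3])[O-:5].N#CC[CH:2]=[CH2:8]>>CC[N:1]1[CH2:3][C@@H:2](CC#N)[CH2:8][O:5]1`

One class holds both reactions shown: taken from left to right as drawn, either one is a 1,3-dipolar cycloaddition of a nitrone to an alkene.

One thing separates the two drawings: the group on N1, a phenyl ring in the phenyl member and an ethyl group in the ethyl member. The phenyl ring is joined to N1 through one of its ring carbons, the ethyl group through its methylene carbon. On the left-hand side of each reaction stand two molecules. One is the nitrone, where N1 carries a positive charge and a double bond to the methylene carbon C3, and O5 sits on N1 with a negative charge. The other is the alkene, with a double bond between C2 and C8 and a cyanomethyl group on C2. On the right-hand side stands one molecule, a neutral ring of five atoms running N1, C3, C2, C8, O5 and back to N1. Two new bonds appear: C3-C2 forms and O5-C8 forms. C3-N1 drops to a single bond, and C2-C8 drops to a single bond. The charges on N1 and O5 are gone. The varied group is attached to N1 on both sides, so it stands directly on an atom whose bonds change.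

A reaction energy is, for both members, the difference between the separate, relaxed molecules of the two sides, left-hand side subtracted from right-hand side; reaction energies are ranked with their signs, the more negative being the lower, and not ranked at 1.0 kcal/mol or less apart; the four reaction energies are electronic energies, computed at B3LYP-D3(BJ)/def2-SVP; in the solvent model no structure is relaxed again: reactants and products stand as optimised in the gas phase. In the gas phase, -37.2 kcal/mol is computed as the reaction energy of the phenyl member, -30.4 kcal/mol as that of the ethyl member, so that the phenyl member lies 6.8 kcal/mol lower. For the reaction energy in a conductor-like polarizable continuum model of toluene the calculation returns -35.7 kcal/mol for the phenyl member and -29.1 kcal/mol for the ethyl member: the phenyl member is lower in reaction energy by 6.6 kcal/mol. The difference, the ethyl member's reaction energy less the phenyl member's, is what a formal exchange would cost or give: the ethyl member's reaction forwards together with the phenyl member's backwards. The shifts from the gas phase to the conductor-like model of toluene are +1.5 kcal/mol (the phenyl member) and +1.3 kcal/mol (the ethyl member); the difference reads +6.8 kcal/mol in the gas phase and +6.6 kcal/mol in the conductor-like model of toluene and so changes by 0.2 kcal/mol. For this class the count runs over 286 pairs, which draw on 353 reactions: 0.4 kcal/mol is the median size of a difference's change, 2.1 kcal/mol that of a reaction energy's shift; in eight pairs out of ten the change is 0.7 kcal/mol or less; a lower member is named in the gas phase in 195 pairs; in the conductor-like model of toluene that member stays lower in 176, gives way in none, and the call is too close in 19; that count includes this pair. Looking ahead to the next pair of this class, the difference in the gas phase is kept as the estimate in the conductor-like model of toluene, with 0.7 kcal/mol either way covering eight cases out of ten; of the 195 ranked pairs the ranking survives in 176; the 0.4 kcal/mol of a difference compares with 2.1 kcal/mol for a reaction energy on its own: at least double; the 0.7 kcal/mol reflects how the differences scatter, not how accurate the continuum model is. This pair: a change of 0.2 kcal/mol in the difference, within the 0.7 kcal/mol that covers eight pairs in ten; and the phenyl member keeps the lower reaction energy from the gas phase to the conductor-like model of toluene.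

How often such an estimate holds was counted on some computed cases of the class; for further cases it may hold less often.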